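The cyclopentyl member is drawn as `C/[N:6]=[CH:8]/[CH:5]=[C:9](/C1CCCC1)[CH3:3]>>C[NH:6]/[CH:8]=[CH:5]\[C:9](C1CCCC1)=[CH2:3]`, and the nitro member as `C/[N:6]=[CH:8]/[CH:5]=[C:9](/[N+](=O)[O-])[CH3:3]>>C[NH:6]/[CH:8]=[CH:5]\[C:9]([N+](=O)[O-])=[CH2:3]`. The two reactions shown share their class: either one, taken from left to right as drawn, is a [1,5] sigmatropic shift of hydrogen from a methyl group, cis to the imine carbon and facing the lone pair of nitrogen, to the nitrogen of a 1-azadiene, giving a dienamine.

The single change between the two reactions lies on C9: the cyclopentyl member carries a cyclopentyl ring there, joined through a ring carbon, and the nitro member carries a nitro group, joined through its nitrogen. The left-hand side of each reaction holds a methyl group on N6, double bonds between N6 and C8 and between C5 and C9, and C3 as a methyl carbon on C9 that holds H3. The right-hand side of each is the dienamine. In both members, the bond H3-N6 forms and the bond H3-C3 breaks. C3-C9 rises to a double bond, and so does C5-C8. C9-C5 drops to a single bond, and so does C8-N6. C9 is the atom at which C3-C9 and C9-C5 meet, so the changed group sits on an atom whose bonds change, on the left-hand side and on the right-hand side alike. N6 stands three bonds from C9, along the chain through C5 and C8.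

The same structures, those optimised at B3LYP-D3(BJ)/def2-SVP, are used at both levels; one definition serves both members: right-hand side less left-hand side, taken between the reactant and the product, each at its lowest located minimum; lower means further towards the negative; at 1.0 kcal/mol or less apart, two reaction energies are too close to call; only the level changes; the reaction energies stay electronic and in the gas phase. The cyclopentyl member's reaction energy at B3LYP-D3(BJ)/def2-SVP amounts to 4.3 kcal/mol, the nitro member's to 2.7 kcal/mol: a difference of 1.6 kcal/mol, and the nitro member lies lower. At ωB97M-V/def2-TZVP, 4.7 kcal/mol is computed as the reaction energy of the cyclopentyl member, 6.3 kcal/mol as that of the nitro member; the cyclopentyl member's reaction energy is the lower of the two, by 1.6 kcal/mol. Subtracting the cyclopentyl member's reaction energy from the nitro member's gives the energy of a formal exchange: the nitro member's reaction forwards, the cyclopentyl member's backwards. Putting ωB97M-V/def2-TZVP in place of B3LYP-D3(BJ)/def2-SVP shifts the cyclopentyl member's reaction energy by +0.4 kcal/mol and the nitro member's by +3.6 kcal/mol; the difference between the two changes by 3.2 kcal/mol, from -1.6 kcal/mol to +1.6 kcal/mol. The count for this class covers 163 pairs built from 135 reactions: this change of level shifts a reaction energy by 0.9 kcal/mol and the difference within a pair by 0.7 kcal/mol, median sizes; in eight pairs out of ten the difference changes by at most 1.6 kcal/mol; for the 108 pairs that can be ranked at B3LYP-D3(BJ)/def2-SVP, the ranking at ωB97M-V/def2-TZVP is the same in 87, reversed in 3 and too close to call in 18; this pair is one of the pairs counted for the class. On a further pair from this class, the difference at B3LYP-D3(BJ)/def2-SVP serves as the estimate at ωB97M-V/def2-TZVP, to within 1.6 kcal/mol eight times out of ten; in 87 of the 108 ranked pairs the lower member stays the same; one reaction energy alone shifts by 0.9 kcal/mol in the median, more than the 0.7 kcal/mol of a difference but short of double; what is measured is the change of level, not the error of either level. Carried over unchanged, this pair's difference would be off by 3.2 kcal/mol, outside the 1.6 kcal/mol allowed; and the lower reaction energy passes from the nitro member to the cyclopentyl member between B3LYP-D3(BJ)/def2-SVP and ωB97M-V/def2-TZVP.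

How often such an estimate holds was counted on some computed cases of the class; for further cases it may hold less often.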